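Which orientation of the cycloaddition of `[O-][N+]#CC(F)(F)F` to `CC(=O)OC1=CCCC1` has the smaller barrier, and in what do the two transition states differ?

In the labelled dipole `FC(F)(F)[C:2]#[N+:3][O-:6]` the carbon end C2 bears the trifluoromethyl group, N3 stands in the middle with its formal positive charge, and O6 is the terminal oxygen with its formal negative charge and no further group. In the alkene `CC(=O)O[C:7]1=[CH:9]CCC1` the double bond C7-C9 lies in a five-membered ring. C7 bears the acetoxy group through its ester oxygen and one ring methylene, while C9 bears one hydrogen and the other ring methylene.

Two orientations are possible, and each forms two new bonds. On the path named acetoxy-bearing carbon at oxygen, C2-C9 and O6-C7 form: `FC(F)(F)[C:2]#[N+:3][O-:6].CC(=O)O[C:7]1=[CH:9]CCC1>>CC(=O)O[C@@:7]12CCC[C@@H:9]1[C:2](C(F)(F)F)=[N:3][O:6]2`. On the path named acetoxy-bearing carbon at carbon, C2-C7 and O6-C9 form: `FC(F)(F)[C:2]#[N+:3][O-:6].CC(=O)O[C:7]1=[CH:9]CCC1>>CC(=O)O[C@:7]12CCC[C@H:9]1[O:6][N:3]=[C:2]2C(F)(F)F`. In both drawn products C7-C9 drops to a single bond, C2-N3 is drawn as a double bond, and a new five-membered ring holds C2, N3, O6, C7 and C9. The carbon with the acetoxy group is bonded to O6 in the product of the first path and to C2 in the product of the second. At the transition state of each path the reacting atoms form a ring of five atoms.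

From these structures alone the forecaster reasoned that the trifluoromethyl group would pull density from C2 and that the empty orbital of the dipole would have its largest lobe there. It reasoned that the ester oxygen would push density into the double bond and that the filled orbital of the alkene would have its larger lobe on C9. The forecaster expected that the best orbital match would pair C2 with C9 and leave O6 for C7. The forecaster argued that bonding C2 to C7 would press the trifluoromethyl group against the acetoxy group and the ring methylenes. It thought that the negatively polarized O6 would approach a positively polarized C7. The forecaster expected that the acetoxy-bearing carbon at oxygen path would have the lower barrier. The forecaster judged that these effects would reinforce each other and yield a clear gap between the two barriers.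

What follows is electronic energy at ωB97M-V/def2-TZVP on geometries from B3LYP-D3(BJ)/def2-SVP in the gas phase wherever nothing else is named, with each barrier counted from the separated molecules. The blind forecast that the acetoxy-bearing carbon at oxygen path would have the lower barrier holds: the barrier in electronic energy above the separated molecules at ωB97M-V/def2-TZVP//B3LYP-D3(BJ)/def2-SVP in the gas phase on the acetoxy-bearing carbon at oxygen path, 8.1 kcal/mol, is lower than that on the acetoxy-bearing carbon at carbon path, 12.3 kcal/mol. On the size of the gap, the blind forecast of 3.5 kcal/mol for the gap by which the acetoxy-bearing carbon at oxygen path would lie below the other, both barriers taken in electronic energy above the separated molecules at ωB97M-V/def2-TZVP//B3LYP-D3(BJ)/def2-SVP in the gas phase, came out 0.7 kcal/mol too small, which counts as a hit.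

In the calculation, the acetoxy-bearing carbon at oxygen path is favoured over the acetoxy-bearing carbon at carbon path, of the paths computed, and the barrier in electronic energy above the separated molecules at ωB97M-V/def2-TZVP//B3LYP-D3(BJ)/def2-SVP in the gas phase of the acetoxy-bearing carbon at oxygen path lies 4.2 kcal/mol below that of the acetoxy-bearing carbon at carbon path. The two saddle points can be weighed a second time, and the barrier in electronic energy above the separated molecules at B3LYP-D3(BJ)/def2-SVP in the gas phase on the acetoxy-bearing carbon at oxygen path, 2.6 kcal/mol, is lower than that on the acetoxy-bearing carbon at carbon path, 6.2 kcal/mol. Turning to the products of the two paths, the reaction energy in electronic energy between the separate, relaxed molecules of the two sides at ωB97M-V/def2-TZVP//B3LYP-D3(BJ)/def2-SVP in the gas phase on the acetoxy-bearing carbon at carbon path, -59.4 kcal/mol, is higher than that on the acetoxy-bearing carbon at oxygen path, -65.9 kcal/mol.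

In what, then, do the transition states differ? By bond order is meant the Wiberg bond order in the IAO basis, by charge the IAO charge, at B3LYP-D3(BJ)/def2-SVP. The transition state is early in both paths, and the mean share of their change in bond order that the two forming bonds have made at the transition state of the acetoxy-bearing carbon at carbon path, 26%, and that at the transition state of the acetoxy-bearing carbon at oxygen path, 21%, are about the same. The balance between the two forming bonds of each path is the next question: the synchronicity at the transition state of the acetoxy-bearing carbon at oxygen path, 0.70, is smaller than that at the transition state of the acetoxy-bearing carbon at carbon path, 0.88.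

Charge is the remaining contrast, starting at the carbon end of the dipole: the charge on C2 at the transition state of the acetoxy-bearing carbon at carbon path, -0.08 e, is more negative than that at the transition state of the acetoxy-bearing carbon at oxygen path, -0.03 e. The alkene carbons carry a charge of 0.21 e on C7 at the transition state of the acetoxy-bearing carbon at oxygen path and a charge of -0.19 e on C9. On the other path they carry a charge of 0.17 e on C7 at the transition state of the acetoxy-bearing carbon at carbon path and a charge of -0.13 e on C9. At the oxygen end of the dipole, the charge on O6 at the transition state of the acetoxy-bearing carbon at oxygen path, -0.33 e, is more negative than that at the transition state of the acetoxy-bearing carbon at carbon path, -0.27 e.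

Does the charge on O6 go along with the barrier here?

In this pair the lower barrier in electronic energy above the separated molecules at ωB97M-V/def2-TZVP//B3LYP-D3(BJ)/def2-SVP in the gas phase goes with the more negative charge on O6 at the transition state.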